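In `Cl/[CH:9]=[CH:6]/[CH:4]=[CH2:8].O=C(C(F)(F)F)[CH:5]=[CH2:3]>>O=C(C(F)(F)F)[C@@H:5]1[CH2:8][CH:4]=[CH:6][C@H:9](Cl)[CH2:3]1` the bonds to be made are C8-C5 and C9-C3, and none has to be broken outright. The step drawn here, read from left to right, is a Diels-Alder reaction. One molecule is a chain of four carbons, C8, C4, C6 and C9, with double bonds at C8-C4 and C6-C9 and a single bond at C4-C6. C8 is a methylene end, and C9 at the other end carries one hydrogen and the chlorine. The other molecule has a double bond at C5-C3: C3 is a methylene end, and C5 carries one hydrogen and the trifluoroacetyl group, a carbonyl carbon bearing a trifluoromethyl group. In the same step C8-C4 drops to a single bond, C6-C9 drops to a single bond, C5-C3 drops to a single bond, and C4-C6 rises to a double bond. At the saddle point the reacting atoms form a ring of six atoms; the arrangement is endo, with the trifluoroacetyl group as the reference group, and s-cis. The product has a new six-membered carbon ring, with the chlorine on C9, the trifluoroacetyl group on C5, and C3 as the methylene between them. B3LYP-D3(BJ)/def2-SVP, gas phase, for energies, geometries and harmonic frequencies alike; in this class two molecules meet at the saddle point, and both barriers count from the separated molecules. At absolute zero the vibrations still hold energy, the zero-point energy; its change up to the saddle point corrects the electronic barrier. For this step the calculation gives 6.5 kcal/mol in electronic energy and 8.5 kcal/mol with zero-point energy: its correction is +2.0 kcal/mol. 3,922 steps of the class are counted: their median correction is +1.7 kcal/mol, and four of five run from +1.3 kcal/mol to +2.1 kcal/mol; this step's correction lies inside that range. For a further step of the class: its electronic barrier plus 1.7 kcal/mol, margin 0.4 kcal/mol: enough in at least four of five counted steps. The rule's answer for this step is 8.2 kcal/mol, the calculated barrier 8.5 kcal/mol; they part by 0.3 kcal/mol: inside the margin. With the geometries unchanged, a better level, ωB97M-V/def2-TZVP, gives this step an electronic barrier of 13.8 kcal/mol.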